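Let us start at the left of the board with `C=C/[CH:7]=[N+:1](/C)[O-:5]`. C7 carries a vinyl group and one hydrogen, and it is drawn double to N1. N1 carries a methyl group and the formal plus charge, and O5 next to it carries the formal minus charge. The partner is `CCO[C:8](C)=[CH2:2]`. C8 carries a methyl group and an ethoxy group, C2 is a bare methylene end, and the two are drawn double to each other. On the right we write `C=C[C@H:7]1[N:1](C)[O:5][C@@:8](C)(OCC)[CH2:2]1`, a five-membered ring that runs C7, N1, O5, C8, C2 and back to C7.

Comparing the two sides, we see that two bonds form, C7-C2 and O5-C8, while C7-N1 and C2-C8 each drop to a single bond.

The step drawn here, read from left to right, is a 1,3-dipolar cycloaddition of a nitrone to an alkene.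

The saddle point on our board is the endo one, with methyl as the reference group, and its reacting atoms form a ring of five. How high is the barrier to reach it? And when one saddle point can be quoted as several numbers, which number are we talking about?

Let us fix our terms: unless something else is named, an energy here is an electronic energy at ωB97M-V/def2-TZVP on geometries from B3LYP-D3(BJ)/def2-SVP in the gas phase and a barrier is counted from the separated molecules. Our bare starting entry is a barrier of 17.1 kcal/mol above the separated molecules, in electronic energy at ωB97M-V/def2-TZVP//B3LYP-D3(BJ)/def2-SVP in the gas phase.

Now we walk along the kinds of energy, one at a time. With the zero-point term, the entry is a barrier of 18.1 kcal/mol above the separated molecules, in electronic energy with zero-point energy at ωB97M-V/def2-TZVP//B3LYP-D3(BJ)/def2-SVP in the gas phase. On the same walk at the geometry level, going from electronic energy to electronic energy with zero-point energy at B3LYP-D3(BJ)/def2-SVP in the gas phase moves the barrier, counted from the separated molecules, by 1.0 kcal/mol: the two values count as about the same.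

The next column is the enthalpy. The enthalpy of activation is the heat content of the saddle point minus that of the separated molecules, with vibrational and thermal energy and the pressure-volume term included. The board now carries a barrier of 17.5 kcal/mol above the separated molecules, in enthalpy at ωB97M-V/def2-TZVP//B3LYP-D3(BJ)/def2-SVP in the gas phase. Seen from the geometry level, going from electronic energy to enthalpy at B3LYP-D3(BJ)/def2-SVP in the gas phase moves the barrier, counted from the separated molecules, by 0.4 kcal/mol: the two values count as about the same.

Then comes the free energy, where the calculation has a barrier of 31.4 kcal/mol above the separated molecules, in free energy (harmonic, 1 atm) at ωB97M-V/def2-TZVP//B3LYP-D3(BJ)/def2-SVP in the gas phase. For the same column at the geometry level, going from electronic energy to free energy (harmonic, 1 atm) at B3LYP-D3(BJ)/def2-SVP in the gas phase raises the barrier, counted from the separated molecules, by 14.3 kcal/mol.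

What happens when we change how the low modes are treated? The entry is then a barrier of 32.0 kcal/mol above the separated molecules, in free energy (low modes after Grimme, 1 atm) at ωB97M-V/def2-TZVP//B3LYP-D3(BJ)/def2-SVP in the gas phase.

One column remains, the standard state. The harmonic treatment now stands at a barrier of 29.5 kcal/mol above the separated molecules, in free energy (harmonic, 1 M) at ωB97M-V/def2-TZVP//B3LYP-D3(BJ)/def2-SVP in the gas phase. The low-mode treatment stands at a barrier of 30.1 kcal/mol above the separated molecules, in free energy (low modes after Grimme, 1 M) at ωB97M-V/def2-TZVP//B3LYP-D3(BJ)/def2-SVP in the gas phase.

Where does the step lead? The step has a -29.5 kcal/mol reaction energy between the minima at the two ends of the path, in electronic energy at ωB97M-V/def2-TZVP//B3LYP-D3(BJ)/def2-SVP in the gas phase. The geometry level gives a -19.6 kcal/mol reaction energy between the minima at the two ends of the path, in electronic energy at B3LYP-D3(BJ)/def2-SVP in the gas phase.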